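Bonds to make, starting from `Clc1cccc([N:4]=[N+:7]=[N-:8])c1` and `C/[CH:1]=[CH:2]\[N+](=O)[O-]`: N4 and N8 each pick up a carbon, C1 or C2, and nothing is drawn as breaking. C1-C2 and N4-N7 each drop to a single bond whichever way the two molecules meet. The labels are worth fixing in my head now. N4 carries the chlorine-bearing ring, N7 is the middle nitrogen of the azide and N8 is its terminal nitrogen, while C1 carries the methyl group and C2 carries the nitro group.

That leaves a fork with two pairings. Two bonds form on each path, and only the partners differ. On the nitro-bearing carbon at terminal nitrogen path, drawn as `Clc1cccc([N:4]=[N+:7]=[N-:8])c1.C/[CH:1]=[CH:2]\[N+](=O)[O-]>>C[C@@H:1]1[N:4](c2cccc(Cl)c2)[N:7]=[N:8][C@@H:2]1[N+](=O)[O-]`, N4-C1 forms and N8-C2 forms. The product has the methyl-bearing carbon bonded to the ring-bearing N4 and the nitro-bearing carbon bonded to N8. On the nitro-bearing carbon at substituted nitrogen path, drawn as `Clc1cccc([N:4]=[N+:7]=[N-:8])c1.C/[CH:1]=[CH:2]\[N+](=O)[O-]>>C[C@@H:1]1[N:8]=[N:7][N:4](c2cccc(Cl)c2)[C@@H:2]1[N+](=O)[O-]`, N4-C2 forms and N8-C1 forms, giving `C[C@@H:1]1[N:8]=[N:7][N:4](c2cccc(Cl)c2)[C@@H:2]1[N+](=O)[O-]`. Here the nitro-bearing carbon is bonded to N4 and the methyl-bearing carbon to N8. Either way the product holds a ring of five atoms: C1, C2, N4, N7 and N8.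

Conventions for everything below: the charges are IAO charges and the bond orders are of Wiberg's kind, in the IAO basis, at B3LYP-D3(BJ)/def2-SVP.

Open questions. How far have the new bonds come at each transition state? Are the two bonds of one path equally far along? How high is each barrier, and what is the gap between them? What do the reacting carbons carry in charge? And how do the two products compare?

Start with the nitro-bearing carbon at terminal nitrogen path. Its saddle point has lengths of 2.10 Å for N4-C1 and 2.13 Å for N8-C2 at the transition state of the nitro-bearing carbon at terminal nitrogen path. Are those two bonds in step? N4-C1 and N8-C2 are about equally far along at the transition state of the nitro-bearing carbon at terminal nitrogen path.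

Now the other pairing, where the partners are swapped. The optimised structure has lengths of 2.16 Å for N4-C2 and 1.98 Å for N8-C1 at the transition state of the nitro-bearing carbon at substituted nitrogen path. Same question for this pair: at the transition state of the nitro-bearing carbon at substituted nitrogen path, N8-C1 is further along than N4-C2.

Time for the energies, and the convention comes with them: unless the sentence names something else, read every energy as electronic energy at ωB97M-V/def2-TZVP on geometries from B3LYP-D3(BJ)/def2-SVP in the gas phase and every barrier as measured from the separated molecules. Both barriers arrive in one statement: going from the nitro-bearing carbon at terminal nitrogen path to the nitro-bearing carbon at substituted nitrogen path raises the barrier in electronic energy above the separated molecules at ωB97M-V/def2-TZVP//B3LYP-D3(BJ)/def2-SVP in the gas phase by 1.2 kcal/mol, from 17.4 kcal/mol to 18.6 kcal/mol. For the verdict, the nitro-bearing carbon at terminal nitrogen path is favoured over the nitro-bearing carbon at substituted nitrogen path, of the paths computed.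

What sets the two saddle points apart? Placing them along their paths, the transition state is early in both paths.

Next, the two carbons that started out as the alkene pair. The calculation has C1 with a charge of -0.06 e at the transition state of the nitro-bearing carbon at terminal nitrogen path and C2 with a charge of -0.13 e. The second saddle point shows C2 with a charge of -0.09 e at the transition state of the nitro-bearing carbon at substituted nitrogen path and C1 with a charge of -0.09 e. On the azide side, for the two nitrogens that take up carbon, the two paths are about the same in the charge on N4 and the charge on N8, all at the transition state.

Now the far side of each path, the two ring products. The reaction energy in electronic energy between the separate, relaxed molecules of the two sides at ωB97M-V/def2-TZVP//B3LYP-D3(BJ)/def2-SVP in the gas phase on the nitro-bearing carbon at terminal nitrogen path, -28.7 kcal/mol, is higher than that on the nitro-bearing carbon at substituted nitrogen path, -33.7 kcal/mol.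

One more check, with the barriers taken at the level of the geometries: the barrier in electronic energy above the separated molecules at B3LYP-D3(BJ)/def2-SVP in the gas phase on the nitro-bearing carbon at terminal nitrogen path, 12.2 kcal/mol, and that on the nitro-bearing carbon at substituted nitrogen path, 12.4 kcal/mol, are about the same.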